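Exam question: trace the step below from the reactant end to the product end, stating which bonds change, where the transition state lies and how high the barrier is.

In `C[C:1](C)=[O+:9][O-:4]` the carbon C1 carries two methyl groups and is doubly bonded to O9; O9 bears the formal positive charge and is joined to O4, which bears the formal negative charge. In `N#CCCCCC[OH:7]` the oxygen O7 carries H7 and a chain of five methylene groups that ends in a cyano group. The product as drawn is `C[C:1](C)([O:9][OH:4])[O:7]CCCCCC#N`, in which C1 carries the two methyl groups, O7 and O9, and O4 carries the former H7. As drawn, from left to right, this step is an addition of the O-H bond of a single water or alcohol molecule across a carbonyl oxide, computed in the gas phase.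

Reading the two sides against each other, C1-O7 forms, O4-H7 forms, O7-H7 breaks, and C1-O9 drops to a single bond. H7 therefore passes from O7 to O4.

Two conventions apply to the numbers from here on. Unless something else is named, barriers are counted from the complex of the two partners and given in electronic energy, in the gas phase, at B3LYP-D3(BJ)/def2-SVP. Charges are IAO charges and bond orders are Wiberg bond orders in the IAO basis.

The three drawn bonds to watch along the path are C1-O7, O4-H7 and O7-H7. The point at 4% of the stretch of the path in which the bonds change has an electronic energy at B3LYP-D3(BJ)/def2-SVP in the gas phase of 7.3 kcal/mol above the complex of the two partners, with 2.34 Å for C1-O7 (bond order 0.10), 1.62 Å for O4-H7 (0.18), 1.01 Å for O7-H7 (0.70).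

Where does the transition state lie along that stretch? The transition state comes at 33% of the stretch of the path in which the bonds change. How high does it stand? The calculation finds a 10.3 kcal/mol barrier above the complex of the two partners, in electronic energy at B3LYP-D3(BJ)/def2-SVP in the gas phase. Beside it stands a 10.2 kcal/mol barrier above the complex of the two partners, in electronic energy at ωB97M-V/def2-TZVP//B3LYP-D3(BJ)/def2-SVP in the gas phase. How far have the bonds come at that saddle point? Early or late is judged here by the bond orders: on average the three forming and breaking bonds have come 29% of their way at the transition state (early under 40%, late over 60%), which makes it early; the place on the way, in per cent of the stretch, is a second measure. The path has a single stage.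

Do O4-H7 and O7-H7, the two bonds at the moving hydrogen H7, change together or one after the other? Along the path O4-H7 and O7-H7 change together. And how do those two compare at the transition state? O4-H7 and O7-H7 are about equally far along at the transition state. Where does C1-O7 reach the midpoint of its change? C1-O7 reaches half of its change at 44% of the stretch of the path in which the bonds change.

Look again at C1, O7, O4 and H7 in the closing part of the stretch. The point at 96% of the stretch of the path in which the bonds change has an electronic energy at B3LYP-D3(BJ)/def2-SVP in the gas phase of 18.7 kcal/mol below the complex of the two partners, with 1.47 Å for C1-O7 (bond order 0.89), 0.98 Å for O4-H7 (0.79), 1.79 Å for O7-H7 (0.08). At 96% of that stretch the path is not yet at its end: the energy there lies 3.5 kcal/mol above the minimum at the product end of the path. The step has a reaction energy that comes to -22.2 kcal/mol between the minima at the two ends of the path, in electronic energy at B3LYP-D3(BJ)/def2-SVP in the gas phase.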